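Before trusting any energy for this step, look at what is drawn: `COC(=O)C[C:7]#[N+:3][S-:1].C1CC1[CH:5]=[CH2:9]>>COC(=O)C[C:7]1=[N:3][S:1][C@H:5](C2CC2)[CH2:9]1`. C7 carries a methylene that links it to the ester group. N3 stands between C7 and S1, with a formal positive charge on N3 and a formal negative charge on S1. On the other partner, C5 bears the cyclopropyl ring and C9 is the bare methylene end of the double bond.

As drawn, from left to right, this step is a 1,3-dipolar cycloaddition of a nitrile sulfide to an alkene.

What has to change? Two bonds must form, C7-C9 and S1-C5, and a five-membered ring closes through C7, N3, S1, C5 and C9. C9-C5 drops to a single bond. C7-N3 is drawn triple on the left and double on the right.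

What has to be known next is where the structures came from. The saddle point and the minima on both sides were optimised at B3LYP-D3(BJ)/def2-SVP. The levels ωB97X-D/6-311+G(d,p) and ωB97X-D/def2-TZVP enter as single points on those geometries. That leaves open questions. What does each of these levels do to the barrier? How high is the barrier at each level? How much energy separates the two sides of the drawing?

For the count, unless something else is named, an energy here is an electronic energy at B3LYP-D3(BJ)/def2-SVP in the gas phase, and a barrier is counted from the separated molecules. Take the two other levels in turn: in electronic energy in the gas phase, the change from B3LYP-D3(BJ)/def2-SVP to ωB97X-D/6-311+G(d,p)//B3LYP-D3(BJ)/def2-SVP raises the barrier, counted from the separated molecules, by 6.0 kcal/mol. Next comes the remaining level: in electronic energy in the gas phase, the change from B3LYP-D3(BJ)/def2-SVP to ωB97X-D/def2-TZVP//B3LYP-D3(BJ)/def2-SVP raises the barrier, counted from the separated molecules, by 7.4 kcal/mol.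

A shift alone leaves the reader asking for the barrier itself. With the saddle point and the minima on both sides kept as optimised at B3LYP-D3(BJ)/def2-SVP, the barrier in electronic energy above the separated molecules in the gas phase comes to 0.7 kcal/mol at B3LYP-D3(BJ)/def2-SVP, 6.7 kcal/mol at ωB97X-D/6-311+G(d,p) and 8.0 kcal/mol at ωB97X-D/def2-TZVP.

Now the two sides of the drawing. The calculation yields a reaction energy in electronic energy between the separate, relaxed molecules of the two sides at B3LYP-D3(BJ)/def2-SVP in the gas phase that comes to -49.8 kcal/mol. Next stands a reaction energy in electronic energy between the separate, relaxed molecules of the two sides at ωB97X-D/6-311+G(d,p)//B3LYP-D3(BJ)/def2-SVP in the gas phase that comes to -53.9 kcal/mol. The remaining level brings a reaction energy in electronic energy between the separate, relaxed molecules of the two sides at ωB97X-D/def2-TZVP//B3LYP-D3(BJ)/def2-SVP in the gas phase that comes to -53.2 kcal/mol.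

One starting point is still unexamined: what if the two partners have already met in a complex? From there the path to the saddle point shows a barrier of 9.8 kcal/mol in electronic energy above the complex of the two partners at B3LYP-D3(BJ)/def2-SVP in the gas phase. Counted from the complex of the two partners the barrier in electronic energy at B3LYP-D3(BJ)/def2-SVP in the gas phase is 9.1 kcal/mol higher than counted from the separated molecules. The depth of the complex is no sharp number here: in a double-zeta basis close partners borrow each other's basis functions, and that lowers both the complex and the transition state by a few kcal/mol against the separated molecules.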